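What happens to the barrier of this step when the calculation changes, and what should I allow for on the next step of its kind?

Start with the drawing: `C[C:7](O)=[O:9].C[CH2:3][CH2:5][NH2:2]>>[NH:2]=[CH2:5].C[C:7](O)([OH:9])[CH2:3]C`. What changes in this step is this: a carbon-carbon bond forms, a hydrogen-oxygen bond forms, a carbon-carbon bond breaks, a hydrogen-nitrogen bond breaks, a carbon-nitrogen single bond becomes a double bond and a carbon-oxygen double bond becomes a single bond; the class of this step holds steps that start from two molecules, taken from a public data set and computed anew, that share one pattern of such changes with it. The class takes in which changing bonds share an atom and leaves out all else in a structure; in size the members go up to 10 non-hydrogen atoms.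

Now put labels on those changes, beginning with what sits at the reacting atoms. In acetic acid `C[C:7](=[O:9])O`, the carbonyl carbon C7 carries a methyl group and a hydroxyl group, and its doubly bonded oxygen O9 bears no hydrogen. In propylamine `C[CH2:3][CH2:5][NH2:2]`, the chain runs from a methyl group through the methylene carbons C3 and C5 to the amino nitrogen N2, which bears H2 and one further hydrogen. The chain breaks at C5-C3, and C3 passes with its methyl group to the acid carbon, where C3-C7 forms. H2 passes from nitrogen to oxygen: N2-H2 breaks and H2-O9 forms. C7-O9 drops to a single bond, and C5-N2 rises to a double bond. At the saddle point, C3, C5, N2, H2, O9 and C7 form a ring of six atoms. New in the products are methanimine `[CH2:5]=[NH:2]`, whose C5 bears two hydrogens and whose N2 bears one, and butane-2,2-diol `C[CH2:3][C:7](C)(O)[OH:9]`, whose C7 bears an ethyl group, a methyl group and two hydroxyl groups.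

Counted from the separated molecules: electronic energies, gas phase, geometries from B3LYP-D3(BJ)/def2-SVP throughout. This step's barrier is 73.3 kcal/mol at B3LYP-D3(BJ)/def2-SVP and 83.2 kcal/mol at ωB97M-V/def2-TZVP: it moves by +9.9 kcal/mol. That move has a median of +10.1 kcal/mol in its class (98 steps computed alike) and runs from +8.2 kcal/mol to +12.1 kcal/mol in eight of ten: this step lies inside that span. For a next step computed alike expect the barrier at ωB97M-V/def2-TZVP within 2.0 kcal/mol of its barrier at B3LYP-D3(BJ)/def2-SVP plus the class's median: the sum lay that near in eight of ten or more of the steps counted. Two distances for this step: 9.9 kcal/mol between its barriers at B3LYP-D3(BJ)/def2-SVP and at ωB97M-V/def2-TZVP as they stand, 0.2 kcal/mol once the median is added (83.4 kcal/mol): the latter is within the allowance. This step is one of the 98 steps counted.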